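I begin with the ring of reacting atoms, and for that I need the drawing: `C[C:7](C)=[N+:5]=[N-:1].C/[CH:8]=[CH:3]\C1CCC1>>C[C:7]1(C)[N:5]=[N:1][C@H:3](C2CCC2)[C@@H:8]1C`. At the saddle point the ring holds five atoms: C7, N5, N1, C3 and C8. Now I read the partners. C7 carries two methyl groups and a double bond to N5. N5 has the formal positive charge, and N1, at the end of the chain, has the formal negative one. C3 bears the cyclobutyl ring, C8 bears a methyl group, and a double bond joins them. Two bonds must form: C7-C8 and N1-C3. C8-C3 drops to a single bond. C7-N5 drops to a single bond as well. As drawn, from left to right, this step is a 1,3-dipolar cycloaddition of a diazo compound to an alkene.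

That settles the structures, and I move on to the energies. Three questions stand open. How high is the barrier? How large is the reaction energy? How far do these answers differ from level to level?

The saddle point and the minima on both sides were optimised at B3LYP-D3(BJ)/def2-SVP. That is the geometry's own level, and I start there. Every other level here is a single point on those structures. The setting, unless another is named: electronic energy, B3LYP-D3(BJ)/def2-SVP, the gas phase, with a barrier measured from the separated molecules. The calculation gives a barrier of 10.8 kcal/mol at B3LYP-D3(BJ)/def2-SVP in the gas phase, in electronic energy, above the separated molecules. For the two sides of the step I note a reaction energy of -35.2 kcal/mol at B3LYP-D3(BJ)/def2-SVP in the gas phase, in electronic energy, between the separate, relaxed molecules of the two sides.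

Next comes the same basis set with the dispersion term taken off: B3LYP/def2-SVP. This single point yields a barrier of 20.6 kcal/mol at B3LYP/def2-SVP//B3LYP-D3(BJ)/def2-SVP in the gas phase, in electronic energy, above the separated molecules. Beside it I write a reaction energy of -25.0 kcal/mol at B3LYP/def2-SVP//B3LYP-D3(BJ)/def2-SVP in the gas phase, in electronic energy, between the separate, relaxed molecules of the two sides. I want that difference as one number. At B3LYP-D3(BJ)/def2-SVP, in electronic energy, the D3(BJ) dispersion term lowers the barrier, counted from the separated molecules, by 9.8 kcal/mol.

Now I change both functional and basis set and take M06-2X/def2-TZVP. Its single point returns a barrier of 15.7 kcal/mol at M06-2X/def2-TZVP//B3LYP-D3(BJ)/def2-SVP in the gas phase, in electronic energy, above the separated molecules. The two sides of the step stand at a reaction energy of -38.9 kcal/mol at M06-2X/def2-TZVP//B3LYP-D3(BJ)/def2-SVP in the gas phase, in electronic energy, between the separate, relaxed molecules of the two sides. I write down the shift against the geometry's own level. Going from B3LYP-D3(BJ)/def2-SVP to M06-2X/def2-TZVP//B3LYP-D3(BJ)/def2-SVP, in electronic energy in the gas phase, raises the barrier, counted from the separated molecules, by 4.9 kcal/mol.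

One level remains: ωB97X-D/6-311+G(d,p). Here I get a barrier of 13.8 kcal/mol at ωB97X-D/6-311+G(d,p)//B3LYP-D3(BJ)/def2-SVP in the gas phase, in electronic energy, above the separated molecules. For the step as a whole I note a reaction energy of -42.6 kcal/mol at ωB97X-D/6-311+G(d,p)//B3LYP-D3(BJ)/def2-SVP in the gas phase, in electronic energy, between the separate, relaxed molecules of the two sides. One more line goes into my notes. Going from B3LYP-D3(BJ)/def2-SVP to ωB97X-D/6-311+G(d,p)//B3LYP-D3(BJ)/def2-SVP, in electronic energy in the gas phase, raises the barrier, counted from the separated molecules, by 3.0 kcal/mol.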